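`c1c(C[C@H]2C[C@@]3(C)CC[C@H](O)C(C)(C)[C@H:8]3CC2)cccc1C(O)=O.c1cccc2c1C([N:3]([O:9])C2=O)=O`

The bonds to account for are C8-H8, which breaks, and H8-O9, which forms, in the reaction `c1c(C[C@H]2C[C@@]3(C)CC[C@H](O)C(C)(C)[C@H:8]3CC2)cccc1C(O)=O.c1cccc2c1C([N:3]([O:9])C2=O)=O>>O[C@H]1CC[C@]2(C)C[C@@H](CC[C:8]2C1(C)C)Cc1cccc(C(O)=O)c1.c1cc2C([N:3]([OH:9])C(c2cc1)=O)=O`. Read left to right, the step is a hydrogen atom transfer to the phthalimide N-oxyl radical. The substrate is built from two six-membered rings that share an edge. C8 is one of the two shared carbons. Its neighbours are the ring carbon bearing two methyl groups, the other shared carbon, which bears one methyl group, and a ring methylene; H8 is its fourth substituent. In the product C8 has the three carbon neighbours and no hydrogen. On the other partner, O9 is bonded to N3 alone, and N3 stands between two carbonyl groups. What lengths do C8-H8 and H8-O9 take on either side of the saddle point, and at it? The substrate has C8-H8 of length 1.10 Å at the path's reactant end. The saddle point shows lengths of 1.28 Å for H8-O9 and 1.31 Å for C8-H8. The calculation gives the product of the oxyl partner H8-O9 measuring 0.99 Å at the product end of the path. What length does N3-O9 take in each picture, given that it is drawn with a single line on both sides? This bond shows N3-O9 of length 1.25 Å at the path's start, N3-O9 measuring 1.33 Å at the transition state and N3-O9 measuring 1.36 Å at the path's product end. What remains is the energy: how high does the barrier lie, and where does the step finish? For what comes next, counting starts at the complex of both partners, with gas-phase electronic energy. Behind both geometries and energies stands OrbMol v2, which is a neural network potential. The potential was trained to match ωB97M-V with def2-TZVPD. A small network taught on like steps at the potential's target DFT level adjusted the electronic energies and left the geometries unchanged. The transfer of H8 comes with a barrier of 22.6 kcal/mol. The step as a whole carries an energy change of 12.1 kcal/mol between the minima at either end, where the products remain together as one complex. The barrier starts from one arrangement and conformer of the partners, and a lower one is not ruled out. Zero-point energy is left out of the electronic energies, while a hydrogen moves in this step.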